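`N/[N:5]=[C:3](\N)N[O:4][CH:7]=O`

C7-N5 forms, C3-O4 forms and C7-O4 breaks in `N/[N:5]=[C:3](\N)N[O:4][CH:7]=O>>N[N:5]([CH:7]=O)[C:3]1(N)N[O:4]1`. Sorted by what happens to the bonds, this step stands with steps that start from one molecule, from a public data set, recomputed alike, in which likewise a carbon-nitrogen bond forms, a carbon-oxygen bond forms, a carbon-oxygen bond breaks and a carbon-nitrogen double bond becomes a single bond. Membership goes by the changing bonds and by which of them share an atom, not by what else the molecule bears; the largest member has 9 non-hydrogen atoms.

What is the starting molecule? It is an open chain with no ring. C3 bears an amino group, a double bond to N5, and a nitrogen carrying one hydrogen. That nitrogen is joined to O4. N5 bears an amino group of its own. O4 holds a formyl group, whose carbon C7 carries one hydrogen and a double bond to an oxygen that has no label.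

Which bonds change at these atoms? C7-O4 breaks and C7-N5 forms, which passes the formyl group from O4 to N5. C3-O4 forms, and C3-N5 drops to a single bond.

What shape do the reacting atoms take at the saddle point? There C3, O4, C7 and N5 make a ring of four atoms.

What is new in the product? It holds a ring of three atoms: C3, O4 and the nitrogen that joined them in the chain. C3 now has four single bonds, to these two ring atoms, to its amino group and to N5. N5 bears C3, its amino group and the formyl group.

Gas phase, electronic energies, barriers from the minimum at the reactant end of the path; the geometries come from B3LYP-D3(BJ)/def2-SVP.

From B3LYP-D3(BJ)/def2-SVP to ωB97M-V/def2-TZVP this step's barrier goes from 41.2 kcal/mol to 42.7 kcal/mol: by +1.5 kcal/mol. That move has a median of +0.9 kcal/mol in its class (74 steps computed alike) and runs from -3.3 kcal/mol to +3.1 kcal/mol in eight of ten: this step lies inside that span. Here the allowance outweighs the class's median move, +0.9 kcal/mol; for a next step computed alike expect the barrier at ωB97M-V/def2-TZVP within 4.2 kcal/mol of its barrier at B3LYP-D3(BJ)/def2-SVP plus the class's median: the sum lay that near in eight of ten or more of the steps counted. For this step the sum of 41.2 kcal/mol and the median is 42.1 kcal/mol; the barrier at ωB97M-V/def2-TZVP is 42.7 kcal/mol, 0.6 kcal/mol away, within the allowance; without the median the distance is 1.5 kcal/mol. This step belongs to the 74 steps counted.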